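`N#C[C:3]1=[CH:5]C[CH:1]=[CH:7]1.C[CH:9]=[O:4]>>C[C@H:9]1[C@@H:5]2C[C@@H:1]([CH:7]=[C:3]2C#N)[O:4]1`

`C[C:3]1=[CH:5]C[CH:1]=[CH:7]1.C[CH:9]=[O:4]>>C[C:3]1=[CH:7][C@@H:1]2C[C@H:5]1[C@H:9](C)[O:4]2`

As drawn, from left to right, either reaction is a hetero-Diels-Alder reaction of a diene with a heterodienophile.

The single change between the two structures is the group on C3: the cyano member carries a cyano group there, the methyl member a methyl group. The rest of the two drawings is identical. The diene of each member is a substituted cyclopentadiene, a five-membered carbon ring of C3, C5, C1, C7 and one methylene carbon that links C5 to C1. Its double bonds are C5-C3 and C7-C1, and a single bond C3-C7 joins them. The heterodienophile in both reactions is acetaldehyde, in which C9 bears a methyl group and is double-bonded to O4. Two bonds form in each reaction: C5-C9 and C1-O4. No bond breaks as drawn: C9-O4, C5-C3 and C7-C1 each drop to a single bond, and C3-C7 rises to a double bond. The varied group stands on C3, which forms no new bond to the partner and stands next to C5, an end of the new C5-C9 bond. Each product is a bicyclic ether: C5, C9, O4, C1, C7 and C3 make a six-membered ring, the methylene carbon bridges C5 and C1, and the double bond C3-C7 bears the varied group on C3.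

Each structure is the one optimised at B3LYP-D3(BJ)/def2-SVP, whatever the level of its energy; the zero of both barriers is the separated molecules; which barrier is the lower is said only for gaps over 1.0 kcal/mol; all barriers here are electronic energies in the gas phase.

The barriers at B3LYP/def2-SVP are 25.5 kcal/mol for the cyano member and 24.2 kcal/mol for the methyl member; the methyl member's is the lower by 1.3 kcal/mol.

At B3LYP-D3(BJ)/def2-SVP, the cyano member has a barrier of 18.2 kcal/mol and the methyl member one of 16.9 kcal/mol; the methyl member's is the lower by 1.3 kcal/mol.

The cyano member's barrier moves by -7.3 kcal/mol from B3LYP/def2-SVP to B3LYP-D3(BJ)/def2-SVP, the methyl member's by -7.3 kcal/mol: taken as the methyl member's barrier less the cyano member's, the gap is -1.3 kcal/mol before the change and after, the same to the tenth.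

Across 509 counted pairs of 516 reactions in this class, 7.2 kcal/mol is the median size of a barrier's move and 0.3 kcal/mol that of a gap's; eight of ten gaps move by 0.8 kcal/mol or less; where the gap is called at B3LYP/def2-SVP, in 349 pairs, the order holds at B3LYP-D3(BJ)/def2-SVP in 322, turns in 2 and is too close to call in 25; this pair is one of those counted.

Where a further pair of the class comes in, carry the gap over from B3LYP/def2-SVP to B3LYP-D3(BJ)/def2-SVP unchanged and allow 0.8 kcal/mol, which covers eight cases of ten; the barriers themselves move at least twice as far: 7.2 kcal/mol in the median against 0.3 kcal/mol; these numbers leave aside how near either level comes to the truth.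

Here the gap moves by 0.0 kcal/mol, which is within the allowance of 0.8 kcal/mol; and the order stands: the lower barrier is the methyl member's at B3LYP/def2-SVP and at B3LYP-D3(BJ)/def2-SVP.

How often such an estimate holds was counted on some computed cases of the class; for further cases it may hold less often.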